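In `Br[C:9]#[N+:5][O-:3].C[C:2](c1ncco1)=[O:4]>>C[C@@:2]1(c2ncco2)[O:3][N:5]=[C:9](Br)[O:4]1`, the bonds to be made are C9-O4 and O3-C2. The step drawn here, read from left to right, is a 1,3-dipolar cycloaddition of a nitrile oxide to a carbonyl group. The nitrile oxide `[O-:3][N+:5]#[C:9]Br` carries bromine on C9, which is triply bonded to N5; N5 bears the formal positive charge, and O3, attached to N5, bears the formal negative charge. The ketone `C[C:2](=[O:4])c1ncco1` has its carbonyl group between C2 and O4. C2 also bears a methyl group and an oxazole ring, a five-membered aromatic ring joined to C2 through the ring carbon that lies between the ring nitrogen and the ring oxygen. As drawn, C9-N5 drops to a double bond and O4-C2 drops to a single bond. The product `C[C@@:2]1(c2ncco2)[O:3][N:5]=[C:9](Br)[O:4]1` contains a new five-membered ring of C2, O3, N5, C9 and O4. C2 now bears the methyl group, the oxazole ring, O3 and O4, and is drawn as a stereocentre; C9 now bears bromine, O4 and a double bond to N5, and the formal charges on N5 and O3 are gone. On geometries from B3LYP-D3(BJ)/def2-SVP throughout: electronic energies in the gas phase, with barriers from the separated molecules. This step's barrier is 15.7 kcal/mol at M06-2X/def2-TZVP and 11.7 kcal/mol at ωB97M-V/def2-TZVP: it moves by -4.0 kcal/mol. That move has a median of -3.2 kcal/mol in its class (69 steps computed alike) and runs from -3.7 kcal/mol to -2.6 kcal/mol in eight of ten: this step lies under the lower end of that span. Add the class's median to a barrier at M06-2X/def2-TZVP: in eight of ten or more of these steps the sum lay within 0.6 kcal/mol of the barrier at ωB97M-V/def2-TZVP; on a next step of the class allow for as much. This step's own barriers, 15.7 kcal/mol at M06-2X/def2-TZVP and 11.7 kcal/mol at ωB97M-V/def2-TZVP, differ by 4.0 kcal/mol; once the median is added the distance is 0.8 kcal/mol (the sum: 12.5 kcal/mol): outside the allowance. This step is one of the 69 steps counted.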